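`C[C:5](N)=[O:7].[H]/N=[CH:8]/[CH2:1][NH2:6]`

As drawn, the carbonyl carbon C5 of acetamide carries a methyl group and an amino group beside its oxygen O7, while the partner is a two-carbon chain with an imine at one end and a primary amine at the other: `C[C:5](N)=[O:7].[H]/N=[CH:8]/[CH2:1][NH2:6]>>[NH:6]=[CH2:1].[H]/N=[CH:8]/[C:5](C)(N)[OH:7]`. This step is classed by the bonds that change in it: a carbon-carbon bond forms, a hydrogen-oxygen bond forms, a carbon-carbon bond breaks, a hydrogen-nitrogen bond breaks, a carbon-nitrogen single bond becomes a double bond and a carbon-oxygen double bond becomes a single bond; the other members are steps that start from two molecules, taken from a public data set and computed anew, that share this pattern. In the steps of one class the same bonds change and the same ones share an atom; the members have at most 10 non-hydrogen atoms. In the partner, the imine carbon C8 carries one hydrogen and a double bond to a nitrogen that bears its own hydrogen. C8 is joined by a single bond to the methylene carbon C1, which has two hydrogens. C1 is joined to the amine nitrogen N6, which also has two hydrogens, one of them H6. The step acts on both ends of this chain. At the carbon end, C1-C8 breaks and the new bond C8-C5 forms at the carbonyl carbon. At the nitrogen end, N6-H6 breaks and H6-O7 forms, with the hydrogen passing to the carbonyl oxygen. C5-O7 drops to a single bond, and C1-N6 rises to a double bond. At the saddle point the reacting atoms C5, O7, H6, N6, C1 and C8 form a ring of six atoms. One product is `[CH2:1]=[NH:6]`, the small imine whose carbon C1 bears two hydrogens and whose nitrogen N6 bears one. The other is `[H]/N=[CH:8]/[C:5](C)(N)[OH:7]`, in which C5 now bears a hydroxyl group and the imine carbon C8 beside its methyl and amino groups. The two barriers are taken from the separated molecules; one level serves throughout, B3LYP-D3(BJ)/def2-SVP, for geometries and harmonic frequencies too; free energies are for ideal gases at 1 atm each, 298.15 K; in this class two molecules meet at the saddle point. Three terms lead from the electronic barrier to the free energy of activation: zero-point energy, thermal enthalpy, and minus the temperature times the entropy, each as a change. In electronic energy the barrier is 63.3 kcal/mol, in free energy 74.9 kcal/mol: this step's correction comes to +11.6 kcal/mol. By itself the entropy term is +14.9 kcal/mol: two molecules that moved freely are one unit at the saddle point, and that motion is now vibration. Four in five of 92 counted steps of the class show a correction from +9.6 kcal/mol to +12.6 kcal/mol, median +11.3 kcal/mol; this step's correction lies inside that range. For a further step of the class: its electronic barrier plus 11.3 kcal/mol, margin 1.7 kcal/mol: enough in at least four of five counted steps. 63.3 kcal/mol plus 11.3 kcal/mol makes 74.6 kcal/mol; computed: 74.9 kcal/mol; the gap, 0.3 kcal/mol, lies inside the margin. This step's electronic barrier is better taken from ωB97M-V/def2-TZVP, which on the same geometries gives 73.0 kcal/mol.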